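`C=[N:8][N:3](N)[O:1][CH2:6]C`

What happens to the ethyl group on oxygen in this molecule, and what barrier do two kinds of calculation give for the step?

Start with the groups at the reacting atoms as drawn: N3 carries an amino group and N8, which is doubly bonded to a terminal methylene carbon, while O1 links N3 to C6, the methylene carbon of an ethyl group: `C=[N:8][N:3](N)[O:1][CH2:6]C>>C=[N:8][N+:3](N)([O-:1])[CH2:6]C`. In this step a carbon-nitrogen bond forms and a carbon-oxygen bond breaks; the steps of its class, steps that start from one molecule, taken from two public data sets and computed anew, all share this pattern of bonds between the same elements. Membership goes by the changing bonds and by which of them share an atom, not by what else the molecule bears; the largest member has 10 non-hydrogen atoms.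

The reactant is a neutral open chain with no formal charge on any atom. O1 has two neighbours, N3 and C6. N3 has three: O1, N8 and the amino nitrogen. C6 bears a methyl group and two hydrogens, and it is the atom through which the ethyl group is attached. The ethyl group leaves O1 for the adjacent atom N3: C6-O1 breaks and C6-N3 forms in the same step. At the saddle point C6, N3 and O1 form a ring of three atoms, and N8 lies outside that ring. New in the product is the C6-N3 bond. N3 now bears four groups and a formal positive charge, and O1, bonded to N3 alone, bears a formal negative charge.

Geometries from B3LYP-D3(BJ)/def2-SVP; on them electronic energies in the gas phase, barriers from the minimum at the reactant end of the path. At M06-2X/def2-TZVP this step's barrier is 74.3 kcal/mol, at ωB97M-V/def2-TZVP 71.6 kcal/mol: a move by -2.7 kcal/mol. Over 120 steps of the class, computed alike, that change has a median of -2.3 kcal/mol; its middle eight tenths run from -3.1 kcal/mol to -0.2 kcal/mol: this step lies inside that span. What carries over to a next step computed alike is the barrier at M06-2X/def2-TZVP plus the class's median, with an allowance of 2.1 kcal/mol, as an estimate of the barrier at ωB97M-V/def2-TZVP: the sum lay that near in eight of ten or more of the steps counted. Taken as it is, this step's barrier at M06-2X/def2-TZVP misses the one at ωB97M-V/def2-TZVP by 2.7 kcal/mol; once the median is added the distance is 0.4 kcal/mol (the sum: 72.0 kcal/mol): within the allowance. This step is one of the 120 steps counted.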